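Student: If somebody sees only the drawn structures of this step, how close do the barrier and the position of the hydrogen at the saddle point come to the computed ones?

Let me begin with what the forecaster could see, and what not. It had the two reactants, `[H]/N=[CH:6]/C=C` and `[H]/N=[CH:8]\[O:2]C`, and the two products, `C[OH:2]` and `[H]/N=[CH:8]\[C:6](C=C)=N/[H]`. It was told which bonds change, and it knew the method and the medium. It saw no energy, no length and no bond order.

Read the drawings yourself for a moment. C6 is the imine carbon of one reactant, and it carries H6 and a vinyl group. C8 is the imine carbon of the other reactant, and it carries the methoxy oxygen O2. Between reactants and products, C8-C6 forms and O2-H6 forms. C6-H6 breaks and C8-O2 breaks. The reacting atoms C6, H6, O2 and C8 make a ring of four atoms at the transition state.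

Now the reasoning toward the barrier. The forecaster reasoned that nothing helps this step, since the hydrogen was thought to sit in a strong and hardly acidic bond on its carbon. It reasoned that no catalyst or relay molecule is at hand, so the four atoms would have to close a tight ring by themselves. The forecaster judged that such an exchange between closed-shell neutral molecules should cost a great deal. Some relief was expected from the lone pairs on the oxygen, which could take up the proton. The forecaster thought that the carbon bearing the methoxy group should be somewhat open to attack, because the neighbouring nitrogen could steady positive charge there. It expected the vinyl group and the imine nitrogen to do little for the carbon that gives up its hydrogen.

For the look of the transition state, the forecaster assumed that the two sides should lie close in energy. It pictured the oxygen as pulling on the hydrogen, so the hydrogen would be shared between carbon and oxygen. The bond from carbon to hydrogen should then be clearly stretched, and the oxygen should stand near the hydrogen. From these two thoughts the forecaster concluded that the transition state would be central.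

The RGD1 data set gives the saddle point and the energies: electronic energies at B3LYP-D3/TZVP in the gas phase, each side as the set optimised it, each molecule on its own. Ours, on the set's geometries, are the bond orders (Wiberg, IAO basis) and the IAO charges, at B3LYP-D3(BJ)/def2-SVP. The set assigned the saddle point to this reaction with a trained classifier, and it reports no path followed from it at a DFT level.

Take the hydrogen as the opening question. The optimised saddle point has C6-H6 measuring 1.49 Å at the transition state. The forecast of 1.35 Å for C6-H6 is 0.14 Å shorter than the calculated value and counts as a hit. On the oxygen side of the same hydrogen, the geometry shows O2-H6 measuring 1.15 Å. For this distance, the forecast of 1.25 Å for O2-H6 is 0.10 Å longer than the calculated value and counts as a hit.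

The two bonds among the heavy atoms complete the ring, and the structure has C8-C6 measuring 2.20 Å and C8-O2 measuring 1.80 Å.

Lengths alone do not tell how far a bond has changed, and the bond orders speak to that. For the two bonds to hydrogen: C6-H6 stands at 64% of its change in bond order, and O2-H6 stands at 53% of its change in bond order. For the other pair: C8-O2 stands at 54% of its change in bond order, and C8-C6 stands at 30% of its change in bond order. At the transition state, C8-O2 is further along than C8-C6. Over the whole ring, the four forming and breaking bonds have made 50% of their change in bond order on average at the transition state. That brings us to where the saddle point stands between the two sides: the blind forecast that the transition state would be central holds: the transition state is central.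

The energies remain. The calculation finds a reaction energy that comes to 5.7 kcal/mol. For the way back there is a reverse barrier above the separate products that comes to 72.2 kcal/mol. In the forward direction the data set reports a barrier of 77.9 kcal/mol above the separate reactants. As to your question about the height, the blind forecast of 80.0 kcal/mol for the barrier lies 2.1 kcal/mol over the calculated value. A second calculation, at the more reliable ωB97M-V/def2-TZVP//B3LYP-D3(BJ)/def2-SVP and with each molecule at its lowest located minimum, gives this step a forward barrier of 85.0 kcal/mol.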